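What happens to the sulfur ring in this step, and how far does its barrier differ from one kind of calculation to another?

Start with the groups around the sulfur in the reaction as drawn: `C[C:10]1=[CH:7][CH2:5][S:4](=O)(=O)[CH2:1][CH:2]=[C:9]1c1cccc(F)c1>>C/[C:10]([CH:7]=[CH2:5])=[C:9](\c1cccc(F)c1)[CH:2]=[CH2:1].O=[S:4]=O`.

The step drawn here, read from left to right, is a cheletropic loss of sulfur dioxide from a 2,7-dihydrothiepine 1,1-dioxide to a hexa-1,3,5-triene whose middle double bond is cis along the chain. In the triene that forms, the chain runs cis through the middle double bond, so the two other groups on that bond, one of them a methyl group, stand cis to each other; whether the bond is labelled E or Z depends only on the priority ranks of its groups.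

In the reactant, S4 carries two oxygen atoms by double bonds and stands in a seven-membered ring, flanked by two methylene carbons, C1 and C5. Next to C1 lies C2, a ring carbon with one hydrogen, double-bonded to C9. Next to C5 lies C7, also a ring carbon with one hydrogen, double-bonded to C10. C9 bears a meta-fluorophenyl group and C10 bears a methyl group, and a single bond joins C9 to C10.

Two bonds break: C1-S4 and C5-S4. S4 departs with its two oxygen atoms as sulfur dioxide, and the ring is open. C2-C1 and C5-C7 each rise to a double bond, and C1 and C5 are now methylene ends of an open chain. C10-C9 also rises to a double bond, which carries the meta-fluorophenyl group on C9 and the methyl group on C10. C7-C10 and C9-C2 each drop to a single bond.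

Counted from the reactant at its lowest located minimum: electronic energies, gas phase, geometries from B3LYP-D3(BJ)/def2-SVP throughout. This step's barrier reads 37.1 kcal/mol at M06-2X/def2-TZVP and 40.0 kcal/mol at ωB97M-V/def2-TZVP, a move by +2.9 kcal/mol. Its class, 109 steps computed alike, has a median of +2.7 kcal/mol for that change, with eight of ten from +2.5 kcal/mol to +3.0 kcal/mol: this step lies inside that span. Take the barrier at M06-2X/def2-TZVP of a next step computed alike and add the median of its class; the barrier at ωB97M-V/def2-TZVP should lie within 0.3 kcal/mol of that: it held in eight of ten or more of these steps. Left as it stands, this step's 37.1 kcal/mol at M06-2X/def2-TZVP lies 2.9 kcal/mol from its barrier at ωB97M-V/def2-TZVP; once the median is added the distance is 0.2 kcal/mol (the sum: 39.8 kcal/mol): within the allowance. This step is one of the 109 steps counted.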